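`[N-:6]=[N+:3]=[O:5].C[C:9]#[C:4]c1cccnc1`

O5-C4 and N6-C9 are the two bonds to be made in `[N-:6]=[N+:3]=[O:5].C[C:9]#[C:4]c1cccnc1>>C[c:9]1[n:6][n:3][o:5][c:4]1-c1cccnc1`. As drawn, from left to right, this step is a 1,3-dipolar cycloaddition of nitrous oxide to an alkyne. On the left stand two molecules. The first, `[N-:6]=[N+:3]=[O:5]`, is an open chain of three atoms in the sequence N6, N3, O5, with N3 drawn doubly bonded to each of its neighbours; N6 carries a formal negative charge and N3 a formal positive one. The second, `C[C:9]#[C:4]c1cccnc1`, is an alkyne in which C9 and C4 are joined by a triple bond. A methyl group stands on C9, and a pyridine ring stands on C4, attached through a ring carbon that has one further ring carbon between it and the ring nitrogen. On the right stands a single neutral molecule, `C[c:9]1[n:6][n:3][o:5][c:4]1-c1cccnc1`, whose new ring has five atoms in the sequence O5, N3, N6, C9, C4. The oxygen end of the chain is now bonded to C4 and the nitrogen end to C9. No bond is drawn as breaking: O5-N3, N3-N6 and C4-C9 are double or triple bonds on the left and ring bonds on the right. Of the five ring atoms, only C4 and C9 bear a substituent. Each reaction energy is taken between the separate, relaxed molecules of the two sides; all energies are electronic energies in the gas phase; both levels are run on one set of geometries, from B3LYP-D3(BJ)/def2-SVP. For this step the calculation gives a reaction energy of -43.1 kcal/mol at B3LYP-D3(BJ)/def2-SVP and of -37.4 kcal/mol at B3LYP-D3(BJ)/def2-TZVP: the reaction energy shifts by +5.7 kcal/mol. Over 119 counted steps of this class, the median shift is +5.8 kcal/mol and eight of ten fall between +5.3 kcal/mol and +6.3 kcal/mol; this step, one of those counted, lies inside that span. Given a further step of the class, add 5.8 kcal/mol to the value at B3LYP-D3(BJ)/def2-SVP, and the result estimates that step's reaction energy at B3LYP-D3(BJ)/def2-TZVP; 0.5 kcal/mol is the margin (how far that span reaches from its median); such a margin covers the move from one level to the other and says nothing of the error left at the second. On this step: -43.1 kcal/mol plus 5.8 kcal/mol gives -37.3 kcal/mol; at B3LYP-D3(BJ)/def2-TZVP the calculation gives -37.4 kcal/mol, 0.1 kcal/mol away, inside the margin; the rule aside, 5.7 kcal/mol separates the value at B3LYP-D3(BJ)/def2-SVP from the value at B3LYP-D3(BJ)/def2-TZVP.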